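`COC(OC)[C@:3](C)([CH2:9][CH:1]=[CH2:6])[CH:4]=[CH2:7]`

Two bonds carry this step: C6-C7 forms and C9-C3 breaks. Before any energy is worth quoting, it has to be clear what else changes in `COC(OC)[C@:3](C)([CH2:9][CH:1]=[CH2:6])[CH:4]=[CH2:7]`. C3 is the quaternary carbon; it bears a methyl group, the dimethyl acetal carbon, the vinyl group through C4 and the allyl group through C9. The two terminal methylene carbons, C6 of the allyl group and C7 of the vinyl group, are the ones that become joined. As drawn, C6-C1 drops to a single bond and C1-C9 rises to a double bond. On the other arm C4-C7 drops to a single bond and C3-C4 rises to a double bond. What comes out is `COC(OC)/[C:3](C)=[CH:4]/[CH2:7][CH2:6][CH:1]=[CH2:9]`, an open chain in which C3 is an alkene carbon that still holds the methyl group and the acetal carbon.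

What does the saddle point look like? In the optimised structure the reacting atoms form a ring of six atoms there, with a boat shape.

What has to be fixed before a barrier means anything? The convention: the level is B3LYP-D3(BJ)/def2-SVP in the gas phase and the energies are given in electronic energy, unless something else is named; a barrier is counted from the reactant at its lowest located minimum. All structures were optimised at that level alone, and every other level is a single point on them.

How does the barrier depend on the level that evaluates it? Take the basis sets under the same functional to begin with. The calculation finds that in electronic energy in the gas phase, the change from B3LYP-D3(BJ)/def2-SVP to B3LYP-D3(BJ)/6-31G(d)//B3LYP-D3(BJ)/def2-SVP moves the barrier, counted from the reactant at its lowest located minimum, by 0.6 kcal/mol, which counts as about the same. With the triple-zeta basis, in electronic energy in the gas phase, the change from B3LYP-D3(BJ)/def2-SVP to B3LYP-D3(BJ)/def2-TZVP//B3LYP-D3(BJ)/def2-SVP lowers the barrier, counted from the reactant at its lowest located minimum, by 1.1 kcal/mol.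

What happens once the functional is another one? For the next pair of levels, in electronic energy in the gas phase, the change from B3LYP-D3(BJ)/def2-SVP to M06-2X/6-31G(d)//B3LYP-D3(BJ)/def2-SVP raises the barrier, counted from the reactant at its lowest located minimum, by 6.7 kcal/mol. Beside it, in electronic energy in the gas phase, the change from B3LYP-D3(BJ)/def2-SVP to M06-2X/6-311+G(d,p)//B3LYP-D3(BJ)/def2-SVP raises the barrier, counted from the reactant at its lowest located minimum, by 6.2 kcal/mol. For the remaining level, in electronic energy in the gas phase, the change from B3LYP-D3(BJ)/def2-SVP to ωB97M-V/def2-TZVP//B3LYP-D3(BJ)/def2-SVP raises the barrier, counted from the reactant at its lowest located minimum, by 8.6 kcal/mol.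

Which barrier, then, belongs to which level? Set side by side, keeping the structures of the saddle point and of the minima on both sides as B3LYP-D3(BJ)/def2-SVP gave them, the barrier in electronic energy above the reactant at its lowest located minimum in the gas phase is 38.4 kcal/mol at B3LYP-D3(BJ)/def2-SVP, 37.8 kcal/mol at B3LYP-D3(BJ)/6-31G(d), 37.3 kcal/mol at B3LYP-D3(BJ)/def2-TZVP, 44.5 kcal/mol at M06-2X/6-311+G(d,p), 45.0 kcal/mol at M06-2X/6-31G(d) and 47.0 kcal/mol at ωB97M-V/def2-TZVP.

And what separates the two sides of the step in energy? At the geometry's own level the computed value is a -3.1 kcal/mol reaction energy in electronic energy between the separate, relaxed molecules of the two sides at B3LYP-D3(BJ)/def2-SVP in the gas phase. The triple-zeta single points with the same functional yield a -4.1 kcal/mol reaction energy in electronic energy between the separate, relaxed molecules of the two sides at B3LYP-D3(BJ)/def2-TZVP//B3LYP-D3(BJ)/def2-SVP in the gas phase. From the second functional with its diffuse basis comes a -1.2 kcal/mol reaction energy in electronic energy between the separate, relaxed molecules of the two sides at M06-2X/6-311+G(d,p)//B3LYP-D3(BJ)/def2-SVP in the gas phase. The remaining level returns a -1.9 kcal/mol reaction energy in electronic energy between the separate, relaxed molecules of the two sides at ωB97M-V/def2-TZVP//B3LYP-D3(BJ)/def2-SVP in the gas phase.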